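`CO[CH2:7][C@@H:3](C)[O:5][C:6](C)=[O:9]`

H7-O9, H7-C7 and C3-O5: those are the three bonds that have to be made or broken in `CO[CH2:7][C@@H:3](C)[O:5][C:6](C)=[O:9]>>CO/[CH:7]=[CH:3]/C.C[C:6](=[O:5])[OH:9]`. As drawn, from left to right, this step is an ester pyrolysis (syn elimination of an acid from a carboxylic or carbonic ester).

What do you have on the left? One molecule, `CO[CH2:7][C@@H:3](C)[O:5][C:6](C)=[O:9]`, an ester of acetic acid. Take its reacting atoms in turn. C6 is the carbonyl carbon: it carries a methyl group, a double bond to O9 and a single bond to O5. O5 links C6 to C3. C3 is a stereocentre, and it bears a methyl group, a hydrogen and C7. C7 is a methylene carbon: it bears H7, a second hydrogen and the methoxy group. Now read along the skeleton from O9 through C6, O5, C3 and C7 to H7. You get a chain of six atoms, with O9 at one end and H7 at the other.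

Which bonds change, then? H7-O9 forms, H7-C7 breaks and C3-O5 breaks. Is that the whole list? Three further bonds change their order: C7-C3 rises to a double bond, O5-C6 rises to a double bond, and C6-O9 drops to a single bond. All six changes belong to the same step, and at the saddle point the reacting atoms form a ring of six atoms.

What do you get on the right? Two molecules. One is the enol ether `CO/[CH:7]=[CH:3]/C`, with its C7-C3 double bond: C7 bears the methoxy group, C3 bears the methyl group, the two stand trans as drawn, and the stereocentre at C3 is gone. The other is acetic acid, `C[C:6](=[O:5])[OH:9]`, where O5 is now the carbonyl oxygen and O9 is the hydroxyl oxygen carrying the former H7.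

Both barriers count from the reactant at its lowest located minimum, at B3LYP-D3(BJ)/def2-SVP, with geometries and harmonic frequencies of that level, as an ideal gas at 298.15 K and 1 atm; in this class one molecule passes through the saddle point. The Gibbs free energy of activation is the electronic barrier plus the changes in zero-point energy and thermal enthalpy, plus the entropy term, which is minus the temperature times the change in entropy. 47.5 kcal/mol in electronic energy, 42.4 kcal/mol in free energy: a correction of -5.1 kcal/mol. One molecule keeps its translation and nearly all its rotation: the entropy term alone comes to -0.3 kcal/mol. Four in five of 208 counted reactions of the class show a correction from -5.8 kcal/mol to -3.8 kcal/mol, median -4.8 kcal/mol; here it lies inside that range. Taking 4.8 kcal/mol off the electronic barrier of each of these reactions gave the one in free energy to within 1.0 kcal/mol in at least four cases in five: the margin to keep. 47.5 kcal/mol less 4.8 kcal/mol leaves 42.7 kcal/mol; computed: 42.4 kcal/mol; the gap, 0.3 kcal/mol, lies inside the margin.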